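A: In `C[C@@:2]1(Oc2ccccc2)[CH:8]=[CH:9][O:3]1>>C/[C:2](Oc1ccccc1)=[CH:8]\[CH:9]=[O:3]`, O3-C2 breaks, O3-C9 rises to a double bond, C8-C2 rises to a double bond, and C9-C8 drops to a single bond.

B: How many of those are real breaks, and does any new connection appear between atoms that were apart?

A: One break, O3-C2, and no bond forms. The other three bonds join the same atoms on both sides and change their order.

B: Walk me through the left side as drawn.

A: It is a ring of four atoms: C2, C8, C9 and O3. C2 is the saturated ring carbon, and it carries a methyl group, a phenoxy group and O3. C8 and C9 carry one hydrogen each and share the ring's double bond. O3 bridges C9 and C2.

B: And the right side?

A: An open chain. C2 keeps its methyl group and its phenoxy group and is now doubly bonded to C8. C9 carries its hydrogen and is doubly bonded to O3, so the chain ends in an aldehyde group.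

B: What happens to the stereocentre at C2?

A: It is gone in the product as drawn: C2 has three neighbours there, and the methyl group stands cis to C9 across the new double bond.

B: Does the phenoxy group take any part in the bond changes?

A: Its bond to C2 stands on both sides, and its benzene ring is drawn the same in both structures. All the changes lie in the ring of four atoms.

B: How high is the pass from the ring to the chain?

A: Energies are electronic, at B3LYP-D3(BJ)/def2-SVP; the barrier is counted from the minimum at the reactant end of the path; each number in a solvent rests on single points at the gas-phase geometries and is set against the gas phase; 0.5 kcal/mol or less counts as about the same.

A: For this ring opening the calculation finds a barrier of 11.1 kcal/mol in the gas phase.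

B: Acetonitrile lowers the barrier by 1.2 kcal/mol in the conductor-like model and lowers it by 0.8 kcal/mol in SMD.

A: Toluene lowers the barrier by 0.7 kcal/mol in the conductor-like model and lowers it by 0.5 kcal/mol in SMD: the second counts as about the same as in the gas phase.

B: Acetonitrile and toluene leave the barrier about where the other does, 0.5 kcal/mol apart, both in the conductor-like model.

A: By charge is meant the IAO charge.

A: The labelled atoms are C2, C8, C9 and O3 of the drawn ring, and at them O3-C2 breaks, O3-C9 and C8-C2 rise to double bonds, and C9-C8 drops to a single bond.

B: The labelled atoms bear 0.25 e more charge, whatever its sign, at the transition state than at the reactant end of the path.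

A: Of every 100 steps computed alike whose labelled atoms bear over 0.10 e more charge, signs aside, at the transition state, acetonitrile in the conductor-like model lowers the barrier in 64, leaves it about the same in 20 and raises it in 16: this step is one of the 64 with the lower barrier; in SMD acetonitrile lowers this step's barrier.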